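Notes to self, for later. Start with the bonds in `COC[N+:7]([BH-:6](C)C)=[CH2:4]>>COC[N:7]([B:6](C)C)[CH3:4]`: H6-C4 forms and B6-H6 breaks. C4-N7 is drawn double on the left and single on the right, so C4-N7 drops to a single bond. Formal charges sit on the left side alone, plus on N7 and minus on B6; the right side is drawn neutral. B6 and C4 are both bonded to N7, so H6 travels between two atoms that share a neighbour. The methoxymethyl group on N7 and the two methyl groups on B6 are drawn alike on both sides, and C4 goes from a methylene end to a methyl group.

The step drawn here, read from left to right, is a hydride shift from boron to carbon in the Lewis adduct of a borane and an imine. The step starts from the Lewis adduct of the borane and the imine, and the B-N bond stays; the saddle point and the path are computed here for that adduct alone, in the gas phase.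

That leaves the open questions. How high is the saddle point on the way from this adduct to the product? One saddle point can carry several correct numbers, so which number am I quoting? If the structures stay put and only the level of theory changes, how far does that number move? And where does the step end up in energy?

Convention before anything else: energies are given in electronic energy at ωB97M-V/def2-TZVP//B3LYP-D3(BJ)/def2-SVP in the gas phase and a barrier is counted from the reactant at its lowest located minimum, unless something else is named. On that footing, the adduct faces a barrier of 27.8 kcal/mol in electronic energy above the reactant at its lowest located minimum at ωB97M-V/def2-TZVP//B3LYP-D3(BJ)/def2-SVP in the gas phase.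

Now the level of theory, all the values side by side. Keeping the structures of the saddle point and of the minima on both sides as B3LYP-D3(BJ)/def2-SVP gave them, the barrier in electronic energy above the reactant at its lowest located minimum in the gas phase is 28.7 kcal/mol at B3LYP-D3(BJ)/def2-SVP, 29.7 kcal/mol at M06-2X/6-31G(d), 29.0 kcal/mol at M06-2X/def2-TZVP, 26.9 kcal/mol at PBE0-D3(BJ)/def2-TZVP and 27.8 kcal/mol at ωB97M-V/def2-TZVP.

Next, each shift on its own, starting from the level that supplied the geometries. For the first pair, in electronic energy in the gas phase, the change from B3LYP-D3(BJ)/def2-SVP to M06-2X/6-31G(d)//B3LYP-D3(BJ)/def2-SVP moves the barrier, counted from the reactant at its lowest located minimum, by 1.0 kcal/mol: the two values count as about the same. The second pair goes the same way in my notes, with the basis set as the thing to read off the names: in electronic energy in the gas phase, the change from B3LYP-D3(BJ)/def2-SVP to M06-2X/def2-TZVP//B3LYP-D3(BJ)/def2-SVP moves the barrier, counted from the reactant at its lowest located minimum, by 0.3 kcal/mol: the two values count as about the same. For the third pair, in electronic energy in the gas phase, the change from B3LYP-D3(BJ)/def2-SVP to PBE0-D3(BJ)/def2-TZVP//B3LYP-D3(BJ)/def2-SVP lowers the barrier, counted from the reactant at its lowest located minimum, by 1.8 kcal/mol.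

Last question, where the step leads. The step has a -37.6 kcal/mol reaction energy in electronic energy between the minima at the two ends of the path at ωB97M-V/def2-TZVP//B3LYP-D3(BJ)/def2-SVP in the gas phase. The geometry level gives a -37.4 kcal/mol reaction energy in electronic energy between the minima at the two ends of the path at B3LYP-D3(BJ)/def2-SVP in the gas phase.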